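The ring alkene `CC(=O)[C:9]1=[CH:2]CCCC1` carries an acetyl group on C9, one of the two carbons of its double bond, and the other alkene carbon, C2, bears a hydrogen. The ring of this molecule has six atoms. The other reactant, `[N-:5]=[N+:7]=[O:1]`, is a chain of three atoms: N7 sits in the middle, with N5 at one end and O1 at the other. As drawn, N7 bears the formal positive charge and N5 the formal negative charge.

Either end of the chain can bond to either alkene carbon, and this gives a fork with two paths. With N5 on the acetyl-bearing carbon, the reaction is `[N-:5]=[N+:7]=[O:1].CC(=O)[C:9]1=[CH:2]CCCC1>>CC(=O)[C@:9]12CCCC[C@H:2]1[O:1][N:7]=[N:5]2`, and O1-C2 and N5-C9 form. This path goes by the name acetyl-bearing carbon at nitrogen. With O1 on the acetyl-bearing carbon, the reaction is `[N-:5]=[N+:7]=[O:1].CC(=O)[C:9]1=[CH:2]CCCC1>>CC(=O)[C@:9]12CCCC[C@H:2]1[N:5]=[N:7][O:1]2`, and O1-C9 and N5-C2 form. This path goes by the name acetyl-bearing carbon at oxygen. On each path C2-C9 drops to a single bond, and so does O1-N7. In the products, `CC(=O)[C@:9]12CCCC[C@H:2]1[O:1][N:7]=[N:5]2` and `CC(=O)[C@:9]12CCCC[C@H:2]1[N:5]=[N:7][O:1]2`, the acetyl group stays on C9 and C2 keeps its hydrogen. At each transition state the reacting atoms form a ring of five atoms, and the carbonyl of the acetyl group is s-cis to the reacting C2-C9 double bond.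

From the structures, the forecaster reasoned that O1 would carry the bulk of the negative charge and behave as the nucleophilic end of the chain. The forecaster reasoned that N5 would be the electrophilic end. The forecaster judged that the acetyl group would polarize the double bond, that C9 would hold the larger share of the occupied pi density, and that C2 would be the electron-poor site for nucleophilic attack. It reasoned that O1 should therefore pair with C2 and N5 with C9. The opposite pairing should set the two electron-rich ends against each other, and the forecaster thought that this would raise the barrier. The forecaster expected that the acetyl-bearing carbon at nitrogen path would have the lower barrier.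

Unless something else is named, an energy here is an electronic energy at ωB97M-V/def2-TZVP on geometries from B3LYP-D3(BJ)/def2-SVP in the gas phase, and a barrier is counted from the separated molecules. The blind forecast that the acetyl-bearing carbon at nitrogen path would have the lower barrier does not hold: the barrier in electronic energy above the separated molecules at ωB97M-V/def2-TZVP//B3LYP-D3(BJ)/def2-SVP in the gas phase on the acetyl-bearing carbon at oxygen path, 30.8 kcal/mol, and that on the acetyl-bearing carbon at nitrogen path, 30.1 kcal/mol, are about the same.

Each path can now be followed to its transition state. The measure of progress along the way is the bond order, and the bond orders are of Wiberg's kind, in the IAO basis, at B3LYP-D3(BJ)/def2-SVP. For the pairing of O1 with C2 and N5 with C9, O1-C2 has covered 41% of the way to its product bond order at the transition state of the acetyl-bearing carbon at nitrogen path, and N5-C9 has covered 44% of the way to its product bond order. For the pairing of O1 with C9 and N5 with C2, O1-C9 has covered 31% of the way to its product bond order at the transition state of the acetyl-bearing carbon at oxygen path, and N5-C2 has covered 51% of the way to its product bond order.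

Next comes the gap between the two barriers: the barrier in electronic energy above the separated molecules at ωB97M-V/def2-TZVP//B3LYP-D3(BJ)/def2-SVP in the gas phase of the acetyl-bearing carbon at nitrogen path and that of the acetyl-bearing carbon at oxygen path lie 0.7 kcal/mol apart, which counts as about the same. The acetyl-bearing carbon at nitrogen path and the acetyl-bearing carbon at oxygen path lie too close to name a winner.

What of the transition states themselves? On their place along the path, the transition state is central in both paths. Taking the forming bonds as a pair, the mean share of their change in bond order that the two forming bonds have made at the transition state of the acetyl-bearing carbon at oxygen path, 41%, and that at the transition state of the acetyl-bearing carbon at nitrogen path, 42%, are about the same. A second measure is the synchronicity: the synchronicity at the transition state of the acetyl-bearing carbon at oxygen path, 0.76, is smaller than that at the transition state of the acetyl-bearing carbon at nitrogen path, 0.97. N5-C2 is further along than O1-C9 at the transition state of the acetyl-bearing carbon at oxygen path.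

The products come next: the reaction energy in electronic energy between the separate, relaxed molecules of the two sides at ωB97M-V/def2-TZVP//B3LYP-D3(BJ)/def2-SVP in the gas phase on the acetyl-bearing carbon at oxygen path, -9.7 kcal/mol, and that on the acetyl-bearing carbon at nitrogen path, -8.7 kcal/mol, are about the same. For the level used for the geometries, the barrier in electronic energy above the separated molecules at B3LYP-D3(BJ)/def2-SVP in the gas phase on the acetyl-bearing carbon at oxygen path, 25.2 kcal/mol, and that on the acetyl-bearing carbon at nitrogen path, 24.9 kcal/mol, are about the same.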